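The bonds that have to be made and broken are read from `Fc1ccccc1[CH2:9][C:6][Cl:5]>>Fc1ccccc1/[CH:9]=[CH:6]\[Cl:5]`: H9-C6 forms and H9-C9 breaks. The step drawn here, read from left to right, is a 1,2-shift of hydrogen in a singlet carbene. The reactant is a neutral molecule with no formal charge on any atom. Its benzene ring carries a fluorine atom and, on the neighbouring ring carbon, the side chain that holds both reacting carbons. C9 is the methylene carbon of that chain. It has four single bonds: one to the ring, one to C6, one to H9 and one to a second hydrogen, which has no label. C6 is the carbene carbon. As drawn it has two bonds, one to C9 and one to Cl5, and it bears no hydrogen. The two reacting carbons are directly bonded to each other in the reactant, and H9 moves from C9 to the neighbouring C6. No atom of the ring has a label, and neither does the fluorine; none of them appears among the bonds that change. In the product, C9-C6 rises to a double bond. C6 now bears the former H9 and Cl5, C9 bears the ring and the unnamed hydrogen, and the ring and Cl5 stand on the same side of the double bond, as drawn. The geometries come from B3LYP-D3(BJ)/def2-SVP; the barriers, electronic energies in the gas phase, count from the reactant at its lowest located minimum. The barrier of this step: 11.2 kcal/mol at B3LYP-D3(BJ)/def2-SVP; 11.2 kcal/mol at ωB97M-V/def2-TZVP; the move, 0.0 kcal/mol. The class's own record, 117 steps computed alike: a median move of +0.8 kcal/mol, eight of ten from -0.7 kcal/mol to +2.2 kcal/mol: this step lies inside that span. What to allow for on a next step of this class computed alike: 1.5 kcal/mol around the barrier at B3LYP-D3(BJ)/def2-SVP with the class's median added, as in eight of ten or more of these steps. For this step too the sum came within the allowance: 12.0 kcal/mol, 0.8 kcal/mol from its barrier at ωB97M-V/def2-TZVP; with nothing added the two barriers lie 0.0 kcal/mol apart; this step is one of the 117 steps counted.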